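What could the forecaster see, and what could it not? It had the structures, the bonds that change and the question asked. No number of the calculation reached it. The step as drawn is `c1c(n2c(c[c:4]1[Cl:9])c(-c1ccnc(NC3CCCC3)n1)c(n2)-c1ccc(cc1)OC)NC1CC1.c1[c:8](ccc(F)c1)[O-:5]>>c1(NC2CC2)c[c:4](cc2n1nc(-c1ccc(cc1)OC)c2-c1nc(NC2CCCC2)ncc1)[O:5][c:8]1ccc(cc1)F.[Cl-:9]`. The drawing shows an attack of an anion on an aromatic carbon that bears a halogen. In the substrate C4 bears Cl9, and in the 4-fluorophenoxide O5 carries the negative charge. C4-O5 forms and C4-Cl9 breaks.

What can be reasoned from that alone? The forecaster reasoned that the ring holding C4 had no strong acceptor and that the fused system was fairly electron rich. It thought the cyclopropylamino group would donate further electron density. It judged that the pyrimidine and the azole nitrogens would give only mild remote activation. The forecaster pictured a single transition state, with the oxygen arriving as the chloride departed and no persistent adduct. The forecaster assumed that binding of the phenoxide to the substrate would lower the reference energy, and that part of this binding would be lost at C4. The fluorine should slightly reduce the nucleophilicity of the phenoxide, in the forecaster's view. The forecaster concluded that these points would push the barrier up, and that the departure of chloride would keep it from extremes. The carbon-chlorine bond should be clearly stretched at the transition state. The forecaster argued that an unactivated ring would need close approach of the oxygen before chloride could leave.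

Which numbers can test this, and what kind of numbers are they? The source of both energies and geometries is OrbMol v2, which is a neural network potential. The measure is gas-phase electronic energy, from the complex of the two partners, except where stated.

How high is the climb? The step faces a 19.2 kcal/mol barrier. The blind guess of 29.0 kcal/mol for the barrier came out 9.8 kcal/mol too high. The path was followed from a single starting conformer.

What lies between the two sides of the reaction? The step comes with a reaction energy that comes to -21.9 kcal/mol from start to end of the path, the products lying together as one complex.

How far have the bonds changed at the saddle point? Wiberg bond orders and charges come from GFN2-xTB. The structure carries C4-O5 with a bond order of 0.47 at the saddle, C4-Cl9 with a bond order of 0.91 and C8-O5 with a bond order of 1.18.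

Bond orders give no distances, so a ruler has to come next. What is the scale for the bond that forms? The calculation yields C4-O5 at 1.36 Å in the path's last minimum. Next comes a C4-O5 distance of 1.78 Å in the transition state. The guess of 1.84 Å for C4-O5 came out 0.06 Å too long.

And the bond that breaks? Here the measure is a C4-Cl9 distance of 1.74 Å at the path's reactant end. Beside it stands a C4-Cl9 distance of 1.79 Å in the transition structure. The forecast of 2.12 Å for C4-Cl9 lay 0.33 Å too long. The potential was built to copy ωB97M-V in def2-TZVPD. One shift fitted to DFT on similar steps lowered the energy of the saddle point by three tenths of a kcal/mol.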